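`CC(=O)[N-:4][N+:7](C)=[CH2:6].CO[C:3](C)=[CH2:5]`

Bonds to make, by label: C6-C3 and N4-C5, read straight off `CC(=O)[N-:4][N+:7](C)=[CH2:6].CO[C:3](C)=[CH2:5]>>CO[C@:3]1(C)[CH2:6][N:7](C)[N:4](C(C)=O)[CH2:5]1`. As drawn, from left to right, this step is a 1,3-dipolar cycloaddition of an azomethine imine to an alkene. On the left, `[CH2:6]=[N+:7](C)[N-:4]C(C)=O` is a chain of three atoms: C6, N7 and N4. C6 is a methylene end, double-bonded to N7. N7 carries the formal plus charge and a methyl group, and N4 carries the formal minus charge and an acetyl group. The other reactant, the alkene `[CH2:5]=[C:3](C)OC`, has its double bond between C3 and C5: C5 is a methylene end, and C3 bears a methoxy group and a methyl group. On the right stands one neutral molecule, `CO[C@:3]1(C)[CH2:6][N:7](C)[N:4](C(C)=O)[CH2:5]1`, with a five-membered ring running C3, C6, N7, N4, C5 and back to C3. C6-C3 is a new bond, joining the methylene end of the first molecule to the alkene carbon with the methoxy group. N4-C5 is a new bond too, joining the negatively charged nitrogen to the alkene's methylene end. Gone on the product side are two double bonds: C6-N7 drops to a single bond, and C3-C5 drops to a single bond. The formal charges on N7 and N4 are gone as well. C3 is now a stereocentre, drawn with one configuration. Electronic energies in the gas phase are used throughout; only the level of the energy changes: the geometries are those of B3LYP-D3(BJ)/def2-SVP; a reaction energy is the difference between the separate, relaxed molecules of the two sides. This step's reaction energy is -31.9 kcal/mol at B3LYP/def2-SVP and -40.8 kcal/mol at B3LYP-D3(BJ)/def2-SVP: the reaction energy shifts by -8.9 kcal/mol. Over 238 counted steps of this class, the median shift is -8.8 kcal/mol, with eight of ten between -10.7 kcal/mol and -7.3 kcal/mol; this step is among those counted and lies inside that span. On a further step of the class, the reaction energy at B3LYP-D3(BJ)/def2-SVP is estimated as the one at B3LYP/def2-SVP less 8.8 kcal/mol, give or take 1.9 kcal/mol, as far as that span reaches from the median; such a margin covers the move from one level to the other and says nothing of the error left at the second. For this step the rule yields -31.9 kcal/mol less 8.8 kcal/mol, that is -40.7 kcal/mol; the value computed at B3LYP-D3(BJ)/def2-SVP is -40.8 kcal/mol; the difference, 0.1 kcal/mol, is inside the margin.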